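`COC(=O)C[C:2]1([C:3](=O)[N:8]=[N+:7]=[N-:9])CCCC1>>COC(=O)C[C:2]1([N:8]=[C:3]=O)CCCC1.[N:7]#[N:9]`

`CC[C:2]1([C:3](=O)[N:8]=[N+:7]=[N-:9])CCCC1>>CC[C:2]1([N:8]=[C:3]=O)CCCC1.[N:7]#[N:9]`

One class holds both reactions shown: taken from left to right as drawn, either one is a Curtius rearrangement.

The single change between the two structures lies on C2: the (methoxycarbonyl)methyl member carries a (methoxycarbonyl)methyl group on this atom, where the ethyl member carries an ethyl group. On the left-hand side of each reaction stands one molecule, a five-membered carbon ring with C2 as a ring atom. C2 bears the varied group and an acyl azide unit, in which the carbonyl carbon C3 is bonded to N8 and the chain N8, N7, N9 is drawn with two double bonds, a positive charge on N7 and a negative charge on N9. On the right-hand side stand two molecules: an isocyanate, in which C2 bears N8 and the chain N8, C3, oxygen is drawn with two double bonds, and dinitrogen, made of N7 and N9. In both reactions C2-N8 is a new bond of the right-hand side. C2-C3 is lost, and N8-N7 breaks. C3-N8 rises to a double bond, and N7-N9, drawn double on the left-hand side, is triple on the right-hand side. The varied group stands directly on C2, an atom whose bonds change, on both sides of each reaction. In the (methoxycarbonyl)methyl member a methylene carbon joins C2 to the ester group; in the ethyl member a methylene carbon joins C2 to a methyl group.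

What is compared throughout is the reaction energy at B3LYP-D3(BJ)/def2-SVP in the gas phase; one definition serves both members: right-hand side less left-hand side, taken between the separate, relaxed molecules of the two sides; the same structures, optimised at B3LYP-D3(BJ)/def2-SVP, are used for both kinds of energy, and the harmonic frequencies come from that level; a difference of 1.0 kcal/mol or less is too close to call; above that, the lower reaction energy is the more negative or less positive one; the conditions behind a free energy are an ideal gas at 1 atm for each molecule, and 298.15 K; one molecule ends as two in both reactions: translation and rotation are gained at the cost of vibration, a gain of entropy that the free energy counts and the electronic energy does not. In electronic energy the reaction energy of the (methoxycarbonyl)methyl member is -45.2 kcal/mol and that of the ethyl member -45.8 kcal/mol: too close to call, the difference being 0.6 kcal/mol. In free energy the (methoxycarbonyl)methyl member shows a reaction energy of -57.2 kcal/mol, the ethyl member one of -58.5 kcal/mol; the difference comes to 1.3 kcal/mol, and the lower value belongs to the ethyl member. Run the ethyl member's reaction forwards and the (methoxycarbonyl)methyl member's backwards, on paper: the energy of that exchange is the ethyl member's reaction energy less the (methoxycarbonyl)methyl member's. The (methoxycarbonyl)methyl member's reaction energy shifts by -12.0 kcal/mol between electronic energy and free energy; the ethyl member's shifts by -12.7 kcal/mol; the difference was -0.6 kcal/mol and becomes -1.3 kcal/mol: a change of 0.7 kcal/mol. For this class the count runs over 297 pairs, which draw on 203 reactions: a reaction energy shifts by 12.7 kcal/mol in the median, a difference by 0.4 kcal/mol (sizes only); eight in ten differences change by 0.8 kcal/mol at most; of 148 pairs with a lower member in electronic energy, that member is still the lower in free energy in 126, the other one in none, and the call is too close in 22; this pair is one of the pairs counted for the class. Looking ahead to the next pair of this class, take the difference as it stands in electronic energy and use that value in free energy: eight pairs out of ten stay within 0.8 kcal/mol; in 126 of the 148 ranked pairs the lower member stays the same; one reaction energy alone shifts by 12.7 kcal/mol in the median, at least double the 0.4 kcal/mol of a difference; the 0.8 kcal/mol reflects how the differences scatter, not how accurate the harmonic treatment is. In this pair the difference changes by 0.7 kcal/mol, within the rule's 0.8 kcal/mol; the call is too close in electronic energy; in free energy the lower reaction energy belongs to the ethyl member.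

How often such an estimate holds was counted on some computed cases of the class; for further cases it may hold less often.

For steps of this kind the more reliable ωB97M-V/def2-TZVP puts the electronic reaction energy about 9 kcal/mol lower than B3LYP-D3(BJ)/def2-SVP does.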